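Bonds to make and break come off this drawing: `CCOC(=O)[C:5]1=[CH:6][CH2:1][N:7]=[N:3][C@H:4]1C>>CCOC(=O)/[C:5]([CH:6]=[CH2:1])=[CH:4]\C.[N:7]#[N:3]`. C1-N7 and C4-N3 break, and everything else is a change of order between atoms that stay joined. As drawn, from left to right, this step is a retro-Diels-Alder loss of dinitrogen from a 3,6-dihydropyridazine to a diene.

Spelling it out for myself. The reactant is a six-membered ring that runs C5, C6, C1, N7, N3, C4 and back to C5. It holds one carbon-carbon double bond, C5-C6, and one nitrogen-nitrogen double bond, N3-N7. C1 and C4 are the ring carbons that carry the nitrogens, one on each side, and they are the carbon ends of the two breaking bonds. With both of those bonds gone, N3 and N7 leave as dinitrogen, a separate molecule, and N3-N7 rises to a triple bond. The four carbons left behind, C1, C6, C5 and C4, stay in one chain and make up the diene. C1-C6 rises to a double bond, C5-C4 rises to a double bond, and C6-C5 drops to a single bond. The one double bond of the chain sits at its centre in the reactant, and the two double bonds of the diene sit at its ends.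

Now what each reacting atom bears. C1 is a methylene carbon with two hydrogens, and in the diene it is the terminal carbon, with those same two hydrogens. C6 carries one hydrogen on both sides of the arrow. C5 carries the ethyl ester group, joined through its carbonyl carbon, on both sides as well, and in the diene it is an inner carbon. C4 carries a methyl group and one hydrogen, and it is the one stereocentre of the reactant, drawn with a defined configuration. In the diene, C4 is a doubly bonded carbon with the same methyl group and hydrogen, and the stereocentre is gone. Bond by bond, then: C1-N7 breaks at a carbon bearing only hydrogens, and C4-N3 breaks at a carbon bearing a methyl group, with the ester-bearing C5 bonded directly to C4 and reaching C1 through C6.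

How far a bond has come means the share that it has made of its change in Wiberg bond order between the path's two ends; energies are electronic, at B3LYP-D3(BJ)/def2-SVP, in the gas phase, counted from the minimum at the reactant end of the path. 7.6 kcal/mol up to the saddle point, -31.7 kcal/mol from end to end of the path. The saddle point has C1-N7 at 1.86 Å (bond order 0.57) and C4-N3 at 1.79 Å (bond order 0.60). 37%: so far, on the mean, the two breaking bonds have come at the saddle point; over 274 steps of the class, computed alike, the median is 38%, and the middle eight tenths run from 35% to 41%: this step lies inside that span. Cut in two at their median reaction energy, -31.5 kcal/mol, these steps stand so: the more downhill half has its saddle points at a median of 38%, the other half at 39%: within a point of each other: in this class the two halves do not part; this step is of the more downhill half. Beside two other classes computed alike, from the most downhill on, each with its median reaction energy and the median of how far the bonds have come at its saddle points: this step's class, 274 steps: -31.5 kcal/mol, 38%; a transfer of two hydrogens from an amine borane to an imine, 36 steps: -19.1 kcal/mol, 38%; a 1,5-shift of an acyl group between the two oxygens of an enol ester of a 1,3-dicarbonyl compound, 73 steps: +0.3 kcal/mol, 50%. Eight of ten or more of the steps of this step's class keep within 3 points of its median; allow for as much on a next step of the class.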